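In `C[CH:2]=[C:8]=O.c1csc([CH:3]=[O:1])c1>>C[C@@H:2]1[C:8](=O)[O:1][C@@H:3]1c1cccs1` two new bonds have to be made, C2-C3 and C8-O1, and no bond has to be broken outright. Two drawn double bonds are spent in exchange: C2-C8 drops to a single bond and C3-O1 drops to a single bond.

The partner on the left is methylketene. C2 carries the methyl group and one hydrogen, and C8 stands between C2 and a terminal oxygen, with a double bond on either side. The partner on the right is an aldehyde of thiophene. C3 is the aldehyde carbon, attached to the ring at the carbon next to sulfur, and O1 is its oxygen.

Reading the labels across the arrow, each atom of the ketene pair finds its own atom in the aldehyde: C2 is joined to C3, and C8 is joined to O1. The lactone ring of the product has four members. Its atoms, in sequence, are C2, C8, O1 and C3, with C3 bonded back to C2.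

Counting neighbours makes the same change plain. C2 goes from three neighbours to four, and so does C3. C8 goes from two neighbours to three, and O1 goes from one neighbour to two. The terminal oxygen on C8 stays doubly bonded and becomes the carbonyl oxygen of the lactone, while O1 becomes the ring oxygen. C2 keeps its methyl group and its hydrogen, and C3 keeps its hydrogen and the thiophene ring, which has five members on both sides of the arrow and appears in none of the bond changes. In the product as drawn, C2 and C3 are stereocentres, and neither of them is one in the reactants. All four changes belong to the same step, which runs from the complex of the two partners over one saddle point to the ring.

Each number in a solvent rests on single points at the gas-phase geometries, in electronic energy at B3LYP-D3(BJ)/def2-SVP, and is set against the gas phase; the barrier is counted from the complex of the two partners; up to 0.5 kcal/mol counts as about the same. The calculation gives a barrier of 23.2 kcal/mol in the gas phase. In the conductor-like model acetonitrile lowers the barrier by 2.2 kcal/mol and toluene lowers it by 1.1 kcal/mol. In SMD acetonitrile lowers the barrier by 2.5 kcal/mol and toluene lowers it by 1.2 kcal/mol. For each solvent the two continuum models, the conductor-like one and SMD, give barriers within 0.5 kcal/mol of each other. Charges are IAO charges. The labelled atoms are C2 and C8 of the ketene and C3 and O1 of the aldehyde; at them C2-C3 and C8-O1 form, and C2-C8 and C3-O1 each drop to a single bond. The labelled atoms bear 0.20 e less charge, whatever its sign, at the transition state than at the reactant end of the path. Take 100 steps computed alike whose labelled atoms bear over 0.10 e less charge, signs aside, at the transition state: acetonitrile in the conductor-like model lowers the barrier in 31 of them, leaves it about the same in 36 and raises it in 33; this step is among the 31 with the lower barrier; in SMD acetonitrile lowers this step's barrier.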